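`Br[C:9]([CH:3]=[CH2:2])=[CH2:8].C[C:6]([N+](=O)[O-])=[CH2:1]`

The ring of six reacting atoms runs C2, C3, C9, C8, C1, C6 and back to C2, and it is assembled from the two molecules of this reaction: `Br[C:9]([CH:3]=[CH2:2])=[CH2:8].C[C:6]([N+](=O)[O-])=[CH2:1]>>C[C@@:6]1([N+](=O)[O-])[CH2:2][CH:3]=[C:9](Br)[CH2:8][CH2:1]1`. One molecule is an open-chain diene whose four carbons run C2, C3, C9, C8: C2 and C8 are methylene ends, C3 carries one hydrogen, and C9, an inner carbon, carries a bromine atom. The other is an alkene in which a methylene end, C1, is double-bonded to C6, and C6 carries a methyl group and a nitro group. Each new bond joins an end of the diene to an end of the alkene: C2-C6 forms between the methylene end next to C3 and the substituted alkene carbon, and C8-C1 forms between the methylene end next to C9 and the methylene end of the alkene. Within the ring, C2-C3 drops to a single bond, C9-C8 drops to a single bond, C6-C1 drops to a single bond, and C3-C9 rises to a double bond. The transition state on this path is endo, with the nitro group as the reference group. The product holds a new ring of six carbons with one double bond, and in it C6 bears the methyl group, the nitro group and two ring carbons.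

Of this reaction's class 42 reactions are computed by us and summarised on a card (the numbers of one class's reactions, counted together); each is, as drawn, a Diels-Alder reaction; they all pair a 2-substituted open-chain diene with a 1,1-disubstituted alkene; where a reaction has more than one path, the card counts the one that puts the dienophile's carbonyl, cyano or nitro group endo (under the diene, towards its two inner carbons) and places the carbon that bears it 1,4 to the diene's substituted carbon on the new ring. The level is ωB97M-V/def2-TZVP//B3LYP-D3(BJ)/def2-SVP in the gas phase, the energies are electronic, and a barrier counts from the separated molecules. Half of the card's barriers lie under 16.1 kcal/mol, half over it; the middle eight tenths reach from 12.9 kcal/mol to 18.7 kcal/mol. With each member left out in turn, the median of the others misses its barrier by 1.8 kcal/mol on the mean and comes within two kcal/mol for 60% of them. For this reaction the estimate, the median of the other members, is 16.1 kcal/mol. This reaction's own calculation finds a barrier of 17.4 kcal/mol. Held against the range that eight in ten of the card's barriers fill, this barrier lies inside it. The estimate came out 1.3 kcal/mol too low, a miss smaller than the card's mean error of 1.8 kcal/mol. At the saddle point, the card has C2-C6 between 2.52 Å and 2.87 Å in eight of ten reactions and estimates 2.70 Å; calculated: 2.52 Å; the card has C8-C1 between 1.97 Å and 2.08 Å in eight of ten reactions and estimates 2.02 Å; calculated: 2.09 Å. C2-C6 is the longer of the two forming bonds in the card's estimate and in the calculation alike.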